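`C/[CH:9]=[CH:7]/[CH2:3][O:1][C:5]#[N:4]>>C[C@@H:9]([CH:7]=[CH2:3])[N:4]=[C:5]=[O:1]`

`COC/[CH:9]=[CH:7]/[CH2:3][O:1][C:5]#[N:4]>>COC[C@H:9]([CH:7]=[CH2:3])[N:4]=[C:5]=[O:1]`

As drawn, from left to right, either reaction is a [3,3]-sigmatropic rearrangement of an allylic cyanate or thiocyanate to an isocyanate or isothiocyanate.

The single change between the two structures is the group on C9: a methyl group in the methyl member, a methoxymethyl group in the methoxymethyl member. Each reactant is an open chain in which C9 is joined by a double bond to C7, C7 to the methylene carbon C3, C3 to O1, and O1 to the cyano group, with C5 triply bonded to N4. In both reactions N4-C9 forms and O1-C3 breaks. C7-C9 drops to a single bond, C3-C7 rises to a double bond, C5-O1 rises to a double bond, and the triple bond N4-C5 becomes a double bond. The reacting atoms form a ring of six atoms at the transition state. The varied group sits directly on one of them, the atom that gains the new bond to N4. Each product is an isocyanate, with N4 double-bonded to C5 and C5 to O1; N4 stands on C9, which also holds the varied group and a vinyl group made of C7 and C3.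

The geometries come from B3LYP-D3(BJ)/def2-SVP for both kinds of energy, the harmonic frequencies from the same level; all barriers here come from one level, B3LYP-D3(BJ)/def2-SVP, in the gas phase; the two barriers have one kind of zero: the reactant at its lowest located minimum; at 1.0 kcal/mol or less a gap counts as too close to call; for the free energies every molecule counts as an ideal gas at 1 atm and 298.15 K.

In electronic energy, the methyl member has a barrier of 13.3 kcal/mol and the methoxymethyl member one of 14.8 kcal/mol; the methyl member's is the lower by 1.5 kcal/mol.

In free energy the calculation gives 13.4 kcal/mol for the methyl member and 13.8 kcal/mol for the methoxymethyl member: 0.4 kcal/mol apart, and so too close to call.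

From electronic energy to free energy the methyl member's barrier moves by +0.1 kcal/mol and the methoxymethyl member's by -1.0 kcal/mol: the gap (the methoxymethyl member's barrier less the methyl member's) goes from +1.5 kcal/mol to +0.4 kcal/mol and so moves by 1.1 kcal/mol.

Over 206 counted pairs, made of 148 reactions of this class, a single barrier moves by a median of 0.6 kcal/mol, the gap of a pair by a median of 0.4 kcal/mol, signs left aside; eight of ten gaps keep within 1.1 kcal/mol; the order that is called in electronic energy, in 141 pairs, stands in free energy in 125, is turned round in none and is too close to call in 16; the count holds this pair too.

Turning to a further pair of the class, the gap in free energy is estimated as the gap in electronic energy, plus or minus 1.1 kcal/mol in eight cases of ten; against a gap's 0.4 kcal/mol, a barrier's own median move is 0.6 kcal/mol: more, but not twice as much; these numbers leave aside how near the harmonic treatment comes to the truth.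

For this pair the gap's move is 1.1 kcal/mol: within the 1.1 kcal/mol of eight in ten; and the order that is called in electronic energy cannot be called in free energy.

How often such an estimate holds was counted on some computed cases of the class; for further cases it may hold less often.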